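The bonds that have to be made and broken are read off `C[C:9]#[C:8]C.N#CC[S:7][OH:4]>>C/[CH:9]=[C:8](\C)[S@@:7](CC#N)=[O:4]`. C9-H4 forms. C8-S7 forms. O4-H4 breaks. On the left stand two molecules. In the alkyne, C9 and C8 are joined by a triple bond and each bears one methyl group, so the two ends are alike as drawn. In the sulfenic acid, S7 carries the cyanomethyl group and O4, and O4 carries H4. On the right stands a single molecule. H4 has moved from O4 to C9, and S7 is bonded to C8. O4 stays on S7, their bond going from single to double, and C9 and C8 are now drawn with a double bond between them. The step drawn here, read from left to right, is a syn addition of a sulfenic acid to an alkyne over five centres, giving the vinyl sulfoxide.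

The geometry of this step was found at B3LYP-D3(BJ)/def2-SVP: the saddle point and the minima on both sides were optimised there, and each further level is a single point on those geometries. How high is the barrier at the level of the optimised structures? What do the other levels give for this one saddle point? What reaction energy goes with each level, and how far does each barrier differ from the one at the geometry's own level?

Throughout, energies are given in electronic energy at B3LYP-D3(BJ)/def2-SVP in the gas phase and a barrier is counted from the separated molecules, unless something else is named. For the optimised saddle point, the calculation gives a barrier that comes to 12.1 kcal/mol above the separated molecules, in electronic energy at B3LYP-D3(BJ)/def2-SVP in the gas phase. Taking the other levels by their names, one functional after another, the next entry is a barrier that comes to 18.7 kcal/mol above the separated molecules, in electronic energy at B3LYP/6-31G(d)//B3LYP-D3(BJ)/def2-SVP in the gas phase. Then comes a barrier that comes to 10.4 kcal/mol above the separated molecules, in electronic energy at PBE0-D3(BJ)/def2-SVP//B3LYP-D3(BJ)/def2-SVP in the gas phase. After that stands a barrier that comes to 18.4 kcal/mol above the separated molecules, in electronic energy at ωB97M-V/def2-TZVP//B3LYP-D3(BJ)/def2-SVP in the gas phase. The last of the single points returns a barrier that comes to 20.4 kcal/mol above the separated molecules, in electronic energy at ωB97X-D/6-311+G(d,p)//B3LYP-D3(BJ)/def2-SVP in the gas phase.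

Now the reaction energies, taken in the same order of levels. The optimised minima give a -22.7 kcal/mol reaction energy between the separate, relaxed molecules of the two sides, in electronic energy at B3LYP-D3(BJ)/def2-SVP in the gas phase. The next entry is a -20.1 kcal/mol reaction energy between the separate, relaxed molecules of the two sides, in electronic energy at B3LYP/6-31G(d)//B3LYP-D3(BJ)/def2-SVP in the gas phase. Then comes a -26.4 kcal/mol reaction energy between the separate, relaxed molecules of the two sides, in electronic energy at PBE0-D3(BJ)/def2-SVP//B3LYP-D3(BJ)/def2-SVP in the gas phase. After that stands a -26.7 kcal/mol reaction energy between the separate, relaxed molecules of the two sides, in electronic energy at ωB97M-V/def2-TZVP//B3LYP-D3(BJ)/def2-SVP in the gas phase. The last entry is a -20.5 kcal/mol reaction energy between the separate, relaxed molecules of the two sides, in electronic energy at ωB97X-D/6-311+G(d,p)//B3LYP-D3(BJ)/def2-SVP in the gas phase.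

What remains is the distance of each single-point barrier from the barrier at the geometry's own level, again level by level. To begin with, from B3LYP-D3(BJ)/def2-SVP to B3LYP/6-31G(d)//B3LYP-D3(BJ)/def2-SVP the barrier, counted from the separated molecules, rises by 6.6 kcal/mol; both barriers are in electronic energy in the gas phase. Next, from B3LYP-D3(BJ)/def2-SVP to PBE0-D3(BJ)/def2-SVP//B3LYP-D3(BJ)/def2-SVP the barrier, counted from the separated molecules, falls by 1.7 kcal/mol; both barriers are in electronic energy in the gas phase. Then, from B3LYP-D3(BJ)/def2-SVP to ωB97M-V/def2-TZVP//B3LYP-D3(BJ)/def2-SVP the barrier, counted from the separated molecules, rises by 6.3 kcal/mol; both barriers are in electronic energy in the gas phase. Finally, from B3LYP-D3(BJ)/def2-SVP to ωB97X-D/6-311+G(d,p)//B3LYP-D3(BJ)/def2-SVP the barrier, counted from the separated molecules, rises by 8.3 kcal/mol; both barriers are in electronic energy in the gas phase.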